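`[Pd:6]([Cl:5])(<-[P:3](c1ccccc1)(c1ccccc1)c1ccccc1)[CH2:2][CH2:4]c1c(cccc1)NC(=O)c1noc(C(C)C)c1>>[PdH:6]<-1(<-[P:3](c2ccccc2)(c2ccccc2)c2ccccc2)([Cl:5])<-[CH2:2]=[CH:4]1c1c(NC(=O)c2noc(c2)C(C)C)cccc1` We start at the far tip of the drawing, at the isopropyl group, and walk toward the metal. That group sits on a five-membered aromatic ring with nitrogen and oxygen side by side. On the ring carbon next to that nitrogen hangs an amide carbonyl, and the amide nitrogen, still carrying its hydrogen, joins a benzene ring. The ring carbon beside that junction bears C4, which holds H4 and bonds onward to C2, and C2 sits on Pd6. As drawn, the step is a beta-hydride elimination at palladium. We look around the metal before anything moves. At the start Pd6 holds triphenylphosphine and chloride. The neural network potential OrbMol v2 produced the coordinates and energies. In the drawing Pd6-H4 forms while C4-H4 breaks; C4 joins Pd6 as part of the bound alkene. The isopropyl end, the amide and the benzene ring stay outside these bond changes.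

The drawing leaves questions open, and we put them on the board. What holds H4 before it moves? At the start H4 and C4 are held by Pd6 in an agostic contact, which the drawing leaves out. Which atoms face each other across Pd6? On Pd6, C2 lies opposite P3 at the start and the former H4 opposite Cl5 at the end; forms with the ligands rearranged were left out.

Now we take the three points in turn. How far has the hydrogen travelled at the top? At the outset C4-H4 is 1.22 Å, at the top 1.63 Å. Pd6-H4 is 1.55 Å at the top and 1.53 Å at the finish. Does the metal let go of C4 as the hydrogen crosses? At the outset Pd6-C4 is 2.28 Å, at the top 2.27 Å. What happens to the carbons of the future alkene? At the outset Pd6-C2 is 2.01 Å, at the top 2.14 Å, at the finish 2.31 Å. C2-C4 is 1.48 Å at the outset, 1.40 Å at the top and 1.36 Å at the finish. And the other partners on the metal? At the outset Pd6-P3 is 2.38 Å, at the top 2.31 Å, at the finish 2.24 Å. Pd6-Cl5 is 2.33 Å at the outset, 2.38 Å at the top and 2.40 Å at the finish. We keep one angle on the board as well. The angle C4-H4-Pd6 passes from 91° at the top to 72° at the finish.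

OrbMol v2 approximates ωB97M-V/def2-TZVPD, and a small network taught at that level on like steps corrected its electronic energies. We turn to the energies with that correction in hand. Counting starts at the starting form, with gas-phase electronic energy. The step passes through a saddle point 1.7 kcal/mol above the start. One starting conformer underlies the barrier. The second minimum sits 2.0 kcal/mol below the first. How far can we lean on these numbers? One barrier of the step, forward or back, is near the error of the method. The electronic energies contain no zero-point energy, and a hydrogen moves in this step. Just this step of the cycle was computed.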